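`CO[C:4](=[O:2])[N-:7][N+:3]#[C:5]c1ccc(C(F)(F)F)cc1>>CO[c:4]1[o:2][c:5](-c2ccc(C(F)(F)F)cc2)[n:3][n:7]1`

`COc1ccc([C:5]#[N+:3][N-:7][C:4](OC)=[O:2])cc1>>COc1ccc(-[c:5]2[o:2][c:4](OC)[n:7][n:3]2)cc1`

Read from left to right, both reactions drawn here are of one class: each is a ring closure of an N-acyl nitrile imine to a 1,3,4-oxadiazole.

One swap separates the two drawings: the aryl group on C5 is 4-(trifluoromethyl)phenyl in the 4-(trifluoromethyl)phenyl member and 4-methoxyphenyl in the 4-methoxyphenyl member. C5 gains a bond, so the changed group sits directly on a reacting atom. On its benzene ring, the trifluoromethyl or methoxy group stands para to the ring carbon bonded to C5.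

Each reactant is an open chain. C5 is triple-bonded to N3, which carries the formal plus charge and is bonded to N7. N7 carries the formal minus charge and is bonded to C4. C4 is the carbon of a methyl ester, double-bonded to O2 and single-bonded to the methoxy oxygen.

The bond changes are the same in both reactions. C5-O2 forms, and this new bond closes the ring. No bond breaks. C5-N3 goes from triple to double, C4-O2 drops to a single bond, and N7-C4 rises to a double bond. The formal charges on N3 and N7 are gone in the drawn product.

Each product is a neutral five-membered ring of one oxygen, two adjacent nitrogens and two carbons. One ring carbon holds a methoxy group and the other holds the aryl group.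

A barrier means, for both members, the height above the reactant at its lowest located minimum; two barriers that lie 1.0 kcal/mol or less apart count as too close to call; every barrier below is computed at B3LYP-D3(BJ)/def2-SVP in the gas phase; the geometries come from B3LYP-D3(BJ)/def2-SVP for both kinds of energy, the harmonic frequencies from the same level; a zero-point-corrected energy holds the electronic energy and the zero-point energy of the harmonic vibrations.

For the 4-(trifluoromethyl)phenyl member the barrier in electronic energy is 9.2 kcal/mol, for the 4-methoxyphenyl member it is 11.2 kcal/mol: the 4-(trifluoromethyl)phenyl member has the lower one, by 2.0 kcal/mol.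

In the zero-point-corrected energy the calculation gives 8.9 kcal/mol for the 4-(trifluoromethyl)phenyl member and 10.8 kcal/mol for the 4-methoxyphenyl member; the 4-(trifluoromethyl)phenyl member's is the lower by 1.9 kcal/mol.

With the change of the kind of energy the 4-(trifluoromethyl)phenyl member's barrier moves by -0.3 kcal/mol and the 4-methoxyphenyl member's by -0.4 kcal/mol: the gap (the 4-methoxyphenyl member's barrier less the 4-(trifluoromethyl)phenyl member's) goes from +2.0 kcal/mol to +1.9 kcal/mol and so moves by 0.1 kcal/mol.

For the 56 pairs counted in this class, which 53 reactions make up, barriers move by 0.4 kcal/mol in the median, gaps by 0.1 kcal/mol, each taken without its sign; in eight of ten pairs the gap moves by 0.1 kcal/mol at most; the order that is called in electronic energy, in 28 pairs, stands in the zero-point-corrected energy in 28, is turned round in none and is too close to call in none; this pair is one of those counted.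

With a further pair of the class in view, the gap in electronic energy carries over to the zero-point-corrected energy as it is, within 0.1 kcal/mol in eight cases of ten; against a gap's 0.1 kcal/mol, a barrier's own median move is 0.4 kcal/mol: twice as much or more; these numbers leave aside how near the harmonic treatment comes to the truth.

The gap of this pair moves by 0.1 kcal/mol, which lies within the 0.1 kcal/mol of eight in ten; the pair's order holds: the 4-(trifluoromethyl)phenyl member has the lower barrier in electronic energy and in the zero-point-corrected energy.

How often such an estimate holds was counted on some computed cases of the class; for further cases it may hold less often.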